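In the reaction as drawn, `F[C:2]([CH:1]=[CH2:4])=[CH2:9].Brc1ccc(C[CH:5]=[O:6])cc1>>F[C:2]1=[CH:1][CH2:4][O:6][C@H:5](Cc2ccc(Br)cc2)[CH2:9]1`, the fluorine sits on C2, next to the methylene end C9, and the other methylene end, C4, is attached to C1. The aldehyde carbon C5 is double-bonded to O6 and carries a benzyl group with a bromine on its ring. As drawn, from left to right, this step is a hetero-Diels-Alder reaction of a diene with a heterodienophile. The new bonds C9-C5 and C4-O6 form, so a ring of six atoms closes. C2-C1 gains double-bond character, and C9-C2, C1-C4 and C5-O6 each drop to a single bond. The transition state is endo, and its reacting atoms form a ring of six atoms.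

The forecaster reasoned that a carbonyl group would be a poor partner for a plain diene. It reasoned that the strong carbon-oxygen double bond and its low-lying pi orbitals would give a mediocre orbital match. The fluorine on C2 was thought to bring no meaningful acceleration. The benzyl group on C5 should neither activate the carbonyl nor lend conjugation. The forecaster reasoned that two pi bonds would be traded for two new sigma bonds and a ring. Turning a carbonyl pi bond into a carbon-oxygen single bond was thought to pay less than turning an alkene pi bond into a single bond. The forecaster expected less energy release than in an all-carbon case.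

Unless something else is named, an energy here is an electronic energy at ωB97M-V/def2-TZVP on geometries from B3LYP-D3(BJ)/def2-SVP in the gas phase and a barrier is counted from the separated molecules. The climb to the saddle point comes out as a 22.6 kcal/mol barrier in electronic energy above the separated molecules at ωB97M-V/def2-TZVP//B3LYP-D3(BJ)/def2-SVP in the gas phase. The blind forecast of 29.0 kcal/mol for the barrier in electronic energy above the separated molecules at ωB97M-V/def2-TZVP//B3LYP-D3(BJ)/def2-SVP in the gas phase lies 6.4 kcal/mol over the calculated value.

The same geometries can be carried through other levels. Across them, the barrier in electronic energy above the separated molecules in the gas phase, always with the saddle point and the minima on both sides as optimised at B3LYP-D3(BJ)/def2-SVP, comes to 16.0 kcal/mol at B3LYP-D3(BJ)/def2-SVP, 23.1 kcal/mol at M06-2X/def2-TZVP, 19.1 kcal/mol at ωB97X-D/def2-SVP, 23.5 kcal/mol at ωB97X-D/def2-TZVP and 22.6 kcal/mol at ωB97M-V/def2-TZVP. The level that produced the geometries serves as the reference for the shifts. Set against B3LYP-D3(BJ)/def2-SVP, ωB97X-D/def2-SVP//B3LYP-D3(BJ)/def2-SVP raises the barrier, counted from the separated molecules, by 3.1 kcal/mol; both barriers are in electronic energy in the gas phase. Next, set against B3LYP-D3(BJ)/def2-SVP, ωB97X-D/def2-TZVP//B3LYP-D3(BJ)/def2-SVP raises the barrier, counted from the separated molecules, by 7.5 kcal/mol; both barriers are in electronic energy in the gas phase. Likewise, set against B3LYP-D3(BJ)/def2-SVP, M06-2X/def2-TZVP//B3LYP-D3(BJ)/def2-SVP raises the barrier, counted from the separated molecules, by 7.1 kcal/mol; both barriers are in electronic energy in the gas phase.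

The step leads to the ring `FC1=CCO[C@H](Cc2ccc(Br)cc2)C1`. The path carries a reaction energy of -20.2 kcal/mol in electronic energy between the minima at the two ends of the path at ωB97M-V/def2-TZVP//B3LYP-D3(BJ)/def2-SVP in the gas phase. The geometry's own level yields a reaction energy of -18.5 kcal/mol in electronic energy between the minima at the two ends of the path at B3LYP-D3(BJ)/def2-SVP in the gas phase. The calculation also arrives at a reaction energy of -29.1 kcal/mol in electronic energy between the separate, relaxed molecules of the two sides at ωB97M-V/def2-TZVP//B3LYP-D3(BJ)/def2-SVP in the gas phase. The blind forecast of -12.0 kcal/mol for the reaction energy in electronic energy between the separate, relaxed molecules of the two sides at ωB97M-V/def2-TZVP//B3LYP-D3(BJ)/def2-SVP in the gas phase lies 17.1 kcal/mol over the calculated value.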